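On seeing `C1C(N(C(COc2ccccc2)=O)[c:7]2cc(c[cH:2][cH:3]2)F)CCN(Cc2ccccc2Br)C1.[C:1](F)(F)F>>c1cc(c(cc1)CN1CCC(CC1)N(C(=O)COc1ccccc1)[C:7]1[C@@H:3]([CH:2]=CC(=C1)F)[C:1](F)(F)F)Br`, the forecaster thought of an electrophilic trifluoromethyl radical seeking a ring carbon.

As drawn, the step is an attack of a small carbon radical at a carbon of a six-membered aromatic ring.

What do the structures show? As drawn, C1 is the carbon of the trifluoromethyl radical, and C3 is a ring carbon bearing hydrogen. C3 is bonded to C2 and to C7, and C7 carries the amide nitrogen. In the product C3-C1 is a new bond, and C7-C3 and C3-C2 are each drawn as single bonds.

How high should the barrier be? The forecaster reasoned that the strong new carbon-carbon bond would more than pay for what the ring gives up. It concluded that the step should be clearly exothermic, with an early transition state. The forecaster expected the unpaired electron to spread onto C7, C2 and the fluorine-bearing carbon. It argued that the nitrogen on C7 could stabilize that radical through its lone pair. Competition from the carbonyl group should weaken this donation. The ring was thought to be reasonably electron-rich at C3, which should suit the polar radical. The forecaster inferred a figure for the barrier from these arguments.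

How long should the forming bond be at the saddle point? The forecaster reasoned that an early transition state would leave that bond long.

How high does the calculation put the barrier? Now for the energies: the scale is gas-phase electronic energy, from the isolated molecules. A neural network potential named OrbMol v2 yielded the structures and energies. Across the step the computation yields a reaction energy of -22.2 kcal/mol between the separated, relaxed molecules of the two sides. The addition of the radical to C3 has a barrier that comes to 3.4 kcal/mol. The blind guess of 3.0 kcal/mol for the barrier ended up 0.4 kcal/mol too low. A single starting conformer stands behind the barrier.

What happens to the ring around C3? The optimised reactant has a C7-C3 distance of 1.39 Å at the path's reactant end and C3-C2 at 1.39 Å at the start of the path. Next come C7-C3 at 1.42 Å in the transition structure and C3-C2 at 1.42 Å in the transition state. Then come C7-C3 at 1.51 Å in the path's last minimum and C3-C2 at 1.51 Å at the product end.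

And the forming bond? The optimised structures show C3-C1 measuring 1.53 Å at the end of the path and C3-C1 at 2.16 Å at the saddle point. The forecast of 2.33 Å for C3-C1 was 0.17 Å too long. The potential was fitted to ωB97M-V in def2-TZVPD. The energy of the separated reactants was raised by four tenths of a kcal/mol, to match DFT on related steps.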